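Faced with `FC(F)(F)[C:3]#[N+:2][O-:5].CO[C:1]1=[CH:8]CCCC1=O>>CO[C@@:1]12C(=O)CCC[C@@H:8]1[O:5][N:2]=[C:3]2C(F)(F)F`, the forecaster thought first of the trifluoromethyl group. That group should drain electron density from the dipole, and the alkene would then donate into it.

The step drawn here, read from left to right, is a 1,3-dipolar cycloaddition of a nitrile oxide to an alkene.

Partner A is `[O-:5][N+:2]#[C:3]C(F)(F)F`, which bears N2, C3 and O5, and partner B is `CO[C:1]1=[CH:8]CCCC1=O`, which bears C1 and C8. Two bonds form, C3-C1 and O5-C8. C3 carries the trifluoromethyl group. C1 bears the methoxy group and is bonded to the ketone carbon, while C8 bears one hydrogen.

How high should the barrier be? The forecaster judged the nitrile oxide very reactive. It reasoned that the methoxy group should activate the alkene, and that this would keep the barrier low for a cycloaddition. Against that, C1 would become a quaternary centre in a fairly rigid ring. The forecaster expected a loosely bound complex to give up part of its attraction as well. The forecaster guessed one free-energy figure from these considerations.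

What should the two new bonds look like? The forecaster reasoned that C8 should lead the attack on the dipole. It argued that a bond to oxygen should form at a greater distance than a carbon-carbon bond (mistaken as a general rule, since at equal progress a carbon-oxygen bond is the shorter), so the two lengths should end up alike. C3-C1 should stay slightly the longer of the two. The forecaster guessed a length for each bond.

Where on the path should the transition state lie? The forecaster pictured both bonds partly made and the alkene only modestly pyramidalised. It concluded that the transition state should lie midway along the path, a central one.

Now the climb itself. Unless something else is named, barriers are counted from the complex of the two partners and given in free energy (low modes after Grimme, 1 atm), in the gas phase, at M06-2X/def2-TZVP//B3LYP-D3(BJ)/def2-SVP. As a first figure the calculation gives a barrier of 7.0 kcal/mol in electronic energy above the separated molecules at B3LYP-D3(BJ)/def2-SVP in the gas phase. The height in question is a barrier of 20.2 kcal/mol in free energy (low modes after Grimme, 1 atm) above the complex of the two partners at M06-2X/def2-TZVP//B3LYP-D3(BJ)/def2-SVP in the gas phase. The blind forecast of 21.0 kcal/mol for the barrier in free energy (low modes after Grimme, 1 atm) above the complex of the two partners at M06-2X/def2-TZVP//B3LYP-D3(BJ)/def2-SVP in the gas phase came out 0.8 kcal/mol too high, which counts as a hit.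

What do the partners pay to reach that geometry? The electronic distortion energy of partner A at B3LYP-D3(BJ)/def2-SVP in the gas phase, 22.6 kcal/mol, is larger than that of partner B, 6.4 kcal/mol. Set against this stands an electronic interaction energy of -22.1 kcal/mol between the two distorted partners at the transition state at B3LYP-D3(BJ)/def2-SVP in the gas phase. The whole step carries a reaction energy that comes to -37.0 kcal/mol in free energy (low modes after Grimme, 1 atm) between the minima at the two ends of the path at M06-2X/def2-TZVP//B3LYP-D3(BJ)/def2-SVP in the gas phase.

What does the saddle point look like? It has a single imaginary frequency of 348i cm-1, and along the path the bonds change in one stage. The optimised structure has a C3-C1 distance of 2.35 Å at the transition state. The forecast of 2.25 Å for C3-C1 came out 0.10 Å too short, which counts as a hit.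

On the oxygen side of the forming ring stands an O5-C8 distance of 2.21 Å. The forecast of 2.20 Å for O5-C8 came out 0.01 Å too short, which counts as a hit.

The finished ring has a C3-C1 distance of 1.53 Å at the product end of the path and an O5-C8 distance of 1.46 Å.

One question remains, and it needs a measure for bonds in the making. The bond orders are of Wiberg's kind, in the IAO basis and the charges are IAO charges, at B3LYP-D3(BJ)/def2-SVP. How far have the bonds come at the saddle point? The new bonds carry a bond order of 0.24 for C3-C1 at the transition state and a bond order of 0.26 for O5-C8. The drawn framework of the partners shows a bond order of 2.04 for C3-N2, a bond order of 1.43 for C1-C8 and a bond order of 1.44 for O5-N2. C3-C1 stands at 25% of its change in bond order, and O5-C8 stands at 29% of its change in bond order. At the transition state, O5-C8 and C3-C1 are about equally far along. The two forming bonds have made 27% of their change in bond order on average at the transition state. The blind forecast that the transition state would be central does not hold: this is an early transition state.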